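A: Start from the drawing, `CNC(=O)[C@@H:3]([O:1][CH:7]=[CH2:6])[CH:4]=[CH2:5]`. C3 is a stereocentre that carries three groups: the N-methyl amide, the ether oxygen O1 and the vinyl group made of C4 and C5. On the other side of O1 sits a second vinyl group, C7 and C6. Both C5 and C6 are terminal methylene carbons.

B: And the product?

A: `CNC(=O)/[CH:3]=[CH:4]/[CH2:5][CH2:6][CH:7]=[O:1]`. C6-C5 forms and O1-C3 breaks. C7-O1 rises to a double bond, the aldehyde. C3-C4 rises to a double bond next to the amide. C6-C7 drops to a single bond. C4-C5 drops to a single bond. The reacting atoms make a ring of six at the transition state, here in the boat shape, with the amide carbonyl s-cis to the forming C3-C4 double bond.

B: What would one say from the structures alone?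

A: A forecaster tried. The forecaster reasoned that a shift of this kind should pass through a single transition state, with no intermediate. The forecaster thought that the oxygen and the amide on C3 would assist the cleavage, so that breaking should run before making. It reasoned that a boat should cost more than a chair, and that the s-cis amide would add to the barrier. The forecaster judged that the downhill reaction would pull the transition state toward the reactant side, but it reasoned that the height of the barrier would push it back to a central place.

B: Then let us walk the path. Conventions, please.

A: For what comes next, energies are given in electronic energy at B3LYP-D3(BJ)/def2-SVP in the gas phase, unless something else is named, and a barrier is counted from the minimum at the reactant end of the path. Also, the bond orders are of Wiberg's kind, in the IAO basis.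

B: Where do the two terminal carbons and the ether bond stand near the start of the stretch?

A: 4% into the stretch of the path in which the bonds change, the electronic energy at B3LYP-D3(BJ)/def2-SVP in the gas phase stands at 16.2 kcal/mol above the minimum at the reactant end of the path; C6-C5 is 2.86 Å long (bond order 0.02), O1-C3 is 1.54 Å long (0.82).

B: Now the top. How high is it?

A: The path's own summit corresponds to a barrier of 28.4 kcal/mol in electronic energy above the minimum at the reactant end of the path at B3LYP-D3(BJ)/def2-SVP in the gas phase. A single-point energy on the same geometry yields a barrier of 35.9 kcal/mol in electronic energy above the minimum at the reactant end of the path at ωB97M-V/def2-TZVP//B3LYP-D3(BJ)/def2-SVP in the gas phase.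

B: And the estimate made from the structures?

A: On the height, the blind forecast of 30.0 kcal/mol for the barrier in electronic energy above the minimum at the reactant end of the path at B3LYP-D3(BJ)/def2-SVP in the gas phase came out 1.6 kcal/mol too high, which counts as a hit.

B: Where on the path does the summit lie?

A: The transition state comes at 41% of the stretch of the path in which the bonds change. The blind forecast that the transition state would be central holds: judged by how far the bond changes have come, the transition state is central.

B: Look at the same two bonds on the way down, past the summit.

A: 73% into the stretch of the path in which the bonds change, the electronic energy at B3LYP-D3(BJ)/def2-SVP in the gas phase stands at 17.4 kcal/mol above the minimum at the reactant end of the path; C6-C5 is 2.08 Å long (bond order 0.67), O1-C3 is 2.32 Å long (0.08).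

B: Which of the two bonds changes when?

A: The midpoints tell it: O1-C3 reaches half of its change at 32% of the stretch of the path in which the bonds change, and C6-C5 reaches half of its change at 61% of that stretch. Regarding the sequence, the blind forecast that O1-C3 would change before C6-C5 along the path holds: along the path C6-C5 lags behind O1-C3.

B: Is there any pause between them, or is it one sweep?

A: The forecast that the path would run in one stage holds: along the path the bonds change in one stage.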